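`Br[CH2:6][C:1]([CH:2]=[N+:4]=[N-:8])=[O:5]`

The carbonyl carbon C1 of `[N-:8]=[N+:4]=[CH:2][C:1](=[O:5])[CH2:6]Br` carries the oxygen O5 and a bromomethyl group, attached through C6. Next to it stands C2, which bears one hydrogen and the diazo group: C2 is bound to N4, which has a formal positive charge, and N4 to the terminal N8, which has a formal negative charge. The reaction as drawn is `Br[CH2:6][C:1]([CH:2]=[N+:4]=[N-:8])=[O:5]>>[N:8]#[N:4].Br[CH2:6][CH:2]=[C:1]=[O:5]`. The step drawn here, read from left to right, is a Wolff rearrangement. The C6-C1 bond breaks and the C6-C2 bond forms, placing the bromomethyl group on C2. The C2-N4 bond breaks, and N4 and N8 leave as dinitrogen, `[N:8]#[N:4]`, in which N4-N8 rises to a triple bond. C1-C2 rises to a double bond in the ketene `[O:5]=[C:1]=[CH:2][CH2:6]Br`, where C1 is bound to C2 and O5 alone. Counted from the reactant at its lowest located minimum: electronic energies, gas phase, geometries from B3LYP-D3(BJ)/def2-SVP throughout. Between B3LYP/def2-SVP and B3LYP-D3(BJ)/def2-SVP this step's barrier moves by +0.4 kcal/mol: from 46.3 kcal/mol to 46.7 kcal/mol. The 107 steps of its class computed alike show 0.0 kcal/mol in the median for that change, eight of ten between -0.8 kcal/mol and +0.7 kcal/mol: this step lies inside that span. A small median move, 0.0 kcal/mol: the allowance is what to mind; for a next step of this class computed alike, add the class's median to its barrier at B3LYP/def2-SVP and allow 0.8 kcal/mol either way for the barrier at B3LYP-D3(BJ)/def2-SVP: eight of ten or more of the counted steps lay inside. This step itself: 46.3 kcal/mol at B3LYP/def2-SVP against 46.7 kcal/mol at B3LYP-D3(BJ)/def2-SVP, 0.4 kcal/mol apart; with the median added 46.3 kcal/mol, 0.4 kcal/mol apart: within the allowance. This step is itself among the 107 steps counted. With the geometries unchanged, a better level, ωB97M-V/def2-TZVP, gives this step a barrier of 36.3 kcal/mol.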